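The reaction `CO[C@@:11]12[CH:2]=[CH:9][C@@H:6]([O:10][C:7]1=O)[CH:5]=[C:4]2C>>CO[c:11]1[cH:2][cH:9][cH:6][cH:5][c:4]1C.O=[C:7]=[O:10]` puts a methoxy group on C11 and a methyl group on C4, the carbon bonded directly to C11. As drawn, from left to right, this step is a retro-Diels-Alder loss of carbon dioxide from the bicyclic adduct of a 2-pyrone and an alkyne. In the reactant `CO[C@:11]12[CH:2]=[CH:9][C@H:6]([CH:5]=[C:4]1C)[O:10][C:7]2=O`, C11 and C6 are the two bridgeheads, and three bridges of two atoms each run between them: C2 and C9, joined by a double bond; C4 and C5, also joined by a double bond; and C7 and O10, the lactone bridge. C11 is a quaternary carbon, and its four neighbours are the methoxy oxygen, C2, C4 and the carbonyl carbon C7. C6 carries a hydrogen, and its other neighbours are C9, C5 and the lactone oxygen O10. C2, C9 and C5 each carry one hydrogen, and C4 carries the methyl group. C7 bears the carbonyl oxygen and is bonded to O10. The lactone bridge thus has its carbonyl end on the bridgehead with the methoxy group and its oxygen end on the bridgehead with the hydrogen.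

Two bonds break, C11-C7 and C6-O10, and these are the two links that tie the lactone bridge to the carbocycle. The drawing shows no new bond between atoms that were unbonded in the reactant. The departing fragment consists of C7, O10 and the carbonyl oxygen, and it leaves as `O=[C:7]=[O:10]`. In that molecule O10-C7 rises to a double bond, and C7 has two double bonds to oxygen. The six carbons C11, C2, C9, C6, C5 and C4 stay bonded in one ring, which becomes the benzene ring of `CO[c:11]1[cH:2][cH:9][cH:6][cH:5][c:4]1C`. The bonds C11-C2, C11-C4, C9-C6 and C6-C5, drawn single in the reactant, gain double-bond character. The bonds C2-C9 and C4-C5, drawn double in the reactant, become bonds of the benzene ring. C11 keeps its methoxy group, C4 keeps its methyl group, and the two groups stand ortho to each other in the product. C6 keeps its hydrogen and becomes a ring carbon of the benzene ring, as does C11.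

A bond's progress is the share made of its change in Wiberg bond order from end to end of the path; the energies, electronic, in the gas phase, at B3LYP-D3(BJ)/def2-SVP, count from the minimum at the reactant end of the path. 11.8 kcal/mol up to the saddle point, -56.8 kcal/mol from end to end of the path. The saddle point in numbers: C11-C7 1.78 Å (bond order 0.61) and C6-O10 1.87 Å (bond order 0.48). At the saddle point the two breaking bonds have come 37% of their way on the mean; its class, 372 steps computed alike, has a median of 39%, with eight of ten from 36% to 41%: this step lies at the lower edge of that span, within a point of its end. Halved at the median of their reaction energies, -53.4 kcal/mol, these steps show a median of 39% at the saddle points of the more downhill half and of 39% in the other half: within a point of each other: in this class the two halves do not part; this step is of the more downhill half. Its class beside two others computed alike, in the order of their median reaction energies; each gives that median and the median of how far the bonds have come at the saddle points: this step's own class, 372 steps: -53.4 kcal/mol, 39%; 109 steps of the kind a transfer of two hydrogens from formic acid to an imine, drawn as one step: -19.2 kcal/mol, 49%; 167 steps of the kind a [2+2] cycloreversion of a beta-lactone to a ketene and a carbonyl compound: +25.3 kcal/mol, 62%. Of every 100 steps of this step's class 0 have the bond in C11-C7's place further along at the saddle point, 83 the one in C6-O10's place, and in 17 the two are level or no call can be made; in this step C6-O10 is the further along. On a next step of this step's class allow for 3 points to either side of the class's median: eight of ten or more of its steps lie within that.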